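A: Here is the molecule: `[CH2:7]1CCC(=O)c2c(SC)[s:4][c:5](-[c:8]3[n:3](c(S)n[n:6]3)[CH2:2]CCC)[c:1]21`. Begin at the methyl end of the butyl chain and walk inward.

B: The chain runs along its carbons to the last one, which carries H2, and then ends on N3 of a triazole ring.

A: What else does that ring hold?

B: It holds N3, N6, a further nitrogen beside N6, and a carbon bearing a thiol group. C8 sits between N6 and N3, and from C8 a single bond crosses to C5 of a thiophene ring.

A: And beyond C5?

B: The thiophene continues through S4 to a carbon with a methylthio group. C1 and its ring neighbour are shared with a cyclohexanone ring, and H7 sits on the ring carbon bonded to C1.

A: Then C8-C5 is our moving part. The step is a turn around the bond that joins two aromatic rings, through the flat form.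

B: What stands on either side of that link?

A: Next to the axis, N3 bears a methylene carbon, N6 is bare, C1 belongs to a fused ring and S4 is bare.

B: Where do the numbers for this walk come from?

A: The energies and coordinates were computed with OrbMol v2, which is a neural network potential.

B: Which atoms meet as the two rings go past each other?

A: In the flat form N3 lines up with S4, and N6 with C1. We follow that passage alone. A second flat form, N3 beside C1, was left out.

B: How far does each ring turn along the way?

A: The twist of one ring against the other reads 5° at the transition state, against about 50° in the first minimum and about 45° in the second minimum. The dihedral angle N3-C8-C5-C1 measures -175° in the transition state.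

B: Does H2 come nearer to S4 than H7 comes to N6?

A: At the saddle point, where N3 meets S4, H2···S4 is down to 2.54 Å. Where N6 passes C1, the nearest approach is N6···H7 at 2.36 Å.

B: What reference stands behind these geometries?

A: The potential was built to copy ωB97M-V with def2-TZVPD.

B: Does the axis stretch, or does the angle at C5 open to make room?

A: C8-C5 is 1.46 Å at all three points. The angle C8-C5-S4 reads 123° in the transition structure, against 122° in the first minimum and 123° in the second minimum.

B: With groups on both sides of the axis, how large is the barrier?

A: The measure is gas-phase electronic energy, from the starting minimum. The passage costs a barrier of 1.6 kcal/mol. A single starting conformer lies behind the barrier.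

B: And where does the far side of the turn end up?

A: The end lies at 0.2 kcal/mol against the start, which counts as level.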